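Question: for the rearrangement `C[C@H:2](O)[C:9](=O)[N:4]=[C:7](N)N>>C[C@H:2](O)[C:7](N)(N)[N:4]=[C:9]=O`, how does the computed barrier differ between the levels applied to one set of optimised structures?

Answer. Start from the reactant as drawn, `C[C@H:2](O)[C:9](=O)[N:4]=[C:7](N)N`. C2 is a stereocentre that carries a methyl group, a hydroxyl group and a hydrogen, and it is bonded to the carbonyl carbon C9. C9 bears a doubly bonded oxygen and is joined to N4. N4 is doubly bonded to C7, and C7 carries two amino groups. In the product, `C[C@H:2](O)[C:7](N)(N)[N:4]=[C:9]=O`, C2 keeps its methyl and hydroxyl groups but is now attached to C7, which still holds both amino groups.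

The changes can be read off directly. C2-C9 breaks and C2-C7 forms, so the hydroxyethyl group moves from one neighbour of N4 to the other. C9-N4 rises to a double bond, which leaves C9 doubly bonded on both sides, to N4 and to oxygen. C7-N4 drops to a single bond. At the saddle point the reacting atoms C2, C9, N4 and C7 form a ring of four atoms.

The saddle point and the minima on both sides of it were optimised at B3LYP-D3(BJ)/def2-SVP; each other level is a single point on those structures. What does the dispersion term do to the barrier? What does each change of level do to it? How high is the barrier at each level?

On the convention, what follows is electronic energy at B3LYP-D3(BJ)/def2-SVP in the gas phase wherever nothing else is named, with each barrier counted from the minimum at the reactant end of the path.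

For the dispersion term, at B3LYP-D3(BJ)/def2-SVP, in electronic energy, the D3(BJ) dispersion term lowers the barrier, counted from the minimum at the reactant end of the path, by 2.2 kcal/mol.

For the next level, in electronic energy in the gas phase, the change from B3LYP-D3(BJ)/def2-SVP to M06-2X/def2-TZVP//B3LYP-D3(BJ)/def2-SVP raises the barrier, counted from the minimum at the reactant end of the path, by 2.6 kcal/mol.

For the remaining level, in electronic energy in the gas phase, the change from B3LYP-D3(BJ)/def2-SVP to ωB97M-V/def2-TZVP//B3LYP-D3(BJ)/def2-SVP raises the barrier, counted from the minimum at the reactant end of the path, by 2.8 kcal/mol.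

With the shifts stated, the barriers come in that same order of levels: the barrier in electronic energy above the minimum at the reactant end of the path in the gas phase, always with the saddle point and the minima on both sides as optimised at B3LYP-D3(BJ)/def2-SVP, comes to 61.0 kcal/mol at B3LYP-D3(BJ)/def2-SVP, 63.2 kcal/mol at B3LYP/def2-SVP, 63.6 kcal/mol at M06-2X/def2-TZVP and 63.8 kcal/mol at ωB97M-V/def2-TZVP.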